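The ring of atoms in which the bonds change belongs to this cycloaddition: `C[N:2]=[N+:6]=[N-:5].COC(=O)[C:9](NC(C)=O)=[CH2:8]>>COC(=O)[C@@:9]1(NC(C)=O)[N:5]=[N:6][N:2](C)[CH2:8]1`. At the transition state five reacting atoms make up that ring: N2, N6 and N5 from the azide, C8 and C9 from the alkene. The azide `C[N:2]=[N+:6]=[N-:5]` carries a methyl group on N2; N6 stands in the middle of the nitrogen chain with a formal positive charge, and N5, at the free end, bears a formal negative charge. The alkene `[CH2:8]=[C:9](NC(C)=O)C(=O)OC` has two different ends: C8 is a bare methylene end, and C9 carries both the methyl ester group and the acetamido group, the latter joined through its nitrogen. Each end of the nitrogen chain has to find one end of the double bond, and the drawn product says which: N2 ends up on C8, and N5 ends up on C9. Two bonds form, N2-C8 and N5-C9. None breaks as drawn. N2-N6 drops to a single bond, and C8-C9 drops to a single bond, while N6-N5 is drawn double on both sides of the arrow. Reading the product `COC(=O)[C@:9]1(NC(C)=O)[CH2:8][N:2](C)[N:6]=[N:5]1` around its five-membered ring gives C9, N5, N6, N2 and C8, and back to C9. The formal charges of the azide are gone there, and N2 keeps its methyl group as a ring nitrogen. C8 has become a ring methylene. C9 now has four different neighbours, namely N5, C8, the ester carbon and the acetamido nitrogen, and the product is drawn as a single enantiomer with a defined configuration at that centre. The ester and the acetamido group keep their own bonds unchanged on both sides of the arrow. The calculation describes the ester carbonyl group as s-trans to the reacting C8-C9 double bond at the transition state.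

No structure was relaxed in a solvent: each number there rests on single points at the gas-phase geometries and is set against the gas phase; energies are electronic, at B3LYP-D3(BJ)/def2-SVP, the barrier counted from the complex of the two partners; 0.5 kcal/mol or less counts as about the same. For this step the calculation gives a barrier of 17.5 kcal/mol in the gas phase. With the conductor-like model, acetonitrile raises the barrier by 0.3 kcal/mol; toluene raises it by 0.2 kcal/mol: both count as about the same as in the gas phase. With SMD, acetonitrile lowers the barrier by 0.2 kcal/mol; toluene lowers it by 0.5 kcal/mol: both count as about the same as in the gas phase. The two continuum models part most for toluene: SMD gives a barrier 0.7 kcal/mol lower than the conductor-like model. The charges are IAO charges. The labelled atoms are N2, N6 and N5 of the azide and C8 and C9 of the alkene: N2-C8 and N5-C9 are the new bonds, N2-N6 and C8-C9 each drop to a single bond, and N6-N5 is drawn double on both sides. At the transition state the labelled atoms bear 0.40 e less charge, signs aside, than at the reactant end of the path. Of every 100 steps computed alike whose labelled atoms bear over 0.10 e less charge, signs aside, at the transition state, acetonitrile in the conductor-like model lowers the barrier in 31, leaves it about the same in 35 and raises it in 34: this step is one of the 35 with about the same barrier; in SMD acetonitrile leaves this step's barrier about the same.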